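The question: in `C[CH:1]=[O:7].N/N=[CH:5]\[NH2:6]>>C[CH2:1][OH:7].NN=[C:5]=[NH:6]`, where C1-H5 and O7-H6 have to be made and H5-C5 and H6-N6 have to be broken, what barrier does the step have at two levels of calculation, and what does that say for a next step of its kind? The steps classed with this one are steps that start from two molecules, taken from a public data set and computed anew; they share one pattern of bonds with it: a carbon-hydrogen bond forms, a hydrogen-oxygen bond forms, a carbon-hydrogen bond breaks, a hydrogen-nitrogen bond breaks, a carbon-nitrogen single bond becomes a double bond and a carbon-oxygen double bond becomes a single bond. The class takes in which changing bonds share an atom and leaves out all else in a structure; in size the members go up to 9 non-hydrogen atoms. One reactant is acetaldehyde, `C[CH:1]=[O:7]`. A methyl group and one hydrogen sit on its carbonyl carbon C1, and O7 is joined to C1 by a double bond and carries no hydrogen. In the other reactant, `[NH2:6]/[CH:5]=N\N`, C5 carries H5, holds the amino nitrogen N6 by a single bond, and is joined by a double bond to a nitrogen that bears an amino group of its own. N6 carries H6 and a second hydrogen. Two hydrogens pass to the carbonyl group in the step: H5 from C5 to C1, and H6 from N6 to O7. At the saddle point the reacting atoms form a ring of six atoms. C1-O7 drops to a single bond and N6-C5 rises to a double bond. The products are ethanol, `C[CH2:1][OH:7]`, whose C1 now bears two hydrogens and whose O7 bears the former H6, and `[NH:6]=[C:5]=NN`, whose C5 stands with no hydrogen between two carbon-nitrogen double bonds, with one hydrogen left on N6. Both barriers are electronic energies in the gas phase, counted from the separated molecules, on geometries from B3LYP-D3(BJ)/def2-SVP. At B3LYP-D3(BJ)/def2-SVP this step's barrier is 44.0 kcal/mol, at ωB97M-V/def2-TZVP 53.4 kcal/mol: a move by +9.4 kcal/mol. In its class, 47 steps computed alike, the same change comes to +9.7 kcal/mol in the median and to between +8.6 kcal/mol and +10.5 kcal/mol in eight of ten: this step lies inside that span. For a next step computed alike expect the barrier at ωB97M-V/def2-TZVP within 1.1 kcal/mol of its barrier at B3LYP-D3(BJ)/def2-SVP plus the class's median: of the steps counted, eight of ten or more bear that out. Left as it stands, this step's 44.0 kcal/mol at B3LYP-D3(BJ)/def2-SVP lies 9.4 kcal/mol from its barrier at ωB97M-V/def2-TZVP; once the median is added the distance is 0.3 kcal/mol (the sum: 53.7 kcal/mol): within the allowance. This step belongs to the 47 steps counted.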